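Which bonds have to be made and broken in `[BH3-:9][NH3+:1].C/[N:7]=[CH:5]/c1cc(F)cc(F)c1>>[BH2:9][NH2:1].C[NH:7][CH2:5]c1cc(F)cc(F)c1`? Two bonds form, H1-N7 and H9-C5, and two break, H1-N1 and B9-H9.

As drawn, from left to right, this step is a transfer of two hydrogens from an amine borane to an imine.

What does the amine borane bring to the step? The molecule `[BH3-:9][NH3+:1]` has two heavy atoms, B9 and N1, joined by one bond. B9 bears three hydrogens, H9 among them, and a formal negative charge. N1 bears three hydrogens, H1 among them, and a formal positive charge.

What stands at the reacting atoms of the imine? In `C/[N:7]=[CH:5]/c1cc(F)cc(F)c1` a double bond joins N7 and C5. N7 carries a methyl group and no hydrogen. C5 carries one hydrogen and a benzene ring, whose two fluorine atoms stand meta to C5.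

Which hydrogen goes to which atom? H1 passes from N1 to N7, and H9 passes from B9 to C5. The nitrogen of the amine borane therefore gives its hydrogen to the nitrogen of the imine, and the boron gives its hydrogen to the carbon. In the same step, C5-N7 drops to a single bond.

What is new in the products? The secondary amine `C[NH:7][CH2:5]c1cc(F)cc(F)c1` has the new bonds H1-N7 and H9-C5, with two hydrogens now on C5. In `[BH2:9][NH2:1]`, B9 and N1 each bear two hydrogens, and neither atom carries a formal charge. B9-N1 is drawn as a single bond on both sides.

The geometries come from B3LYP-D3(BJ)/def2-SVP; the barriers, electronic energies in the gas phase, count from the separated molecules.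

6.9 kcal/mol at B3LYP-D3(BJ)/def2-SVP, 11.1 kcal/mol at B3LYP-D3(BJ)/def2-TZVP: this step's barrier moves by +4.2 kcal/mol between the two.

Over 44 steps of the class, computed alike, that change has a median of +4.4 kcal/mol; its middle eight tenths run from +4.1 kcal/mol to +5.1 kcal/mol: this step lies inside that span.

Add the class's median to a barrier at B3LYP-D3(BJ)/def2-SVP: in eight of ten or more of these steps the sum lay within 0.7 kcal/mol of the barrier at B3LYP-D3(BJ)/def2-TZVP; on a next step of the class allow for as much.

For this step too the sum came within the allowance: 11.3 kcal/mol, 0.2 kcal/mol from its barrier at B3LYP-D3(BJ)/def2-TZVP.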